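Which bonds form and which break in these two? `C/[N:12]=[CH:9]\[C:7](N)=[O:10]>>C[n:12]1[o:10][c:7](N)[cH:9]1` is the first reaction and `C[C:11](OC(=O)[NH:8][CH3:2])=[O:1]>>C[CH:11](OC(=O)[N:8]=[CH2:2])[OH:1]` is the second.

The first reaction has one new bond to offer, and the product ring shows it. N12-O10 forms. Nothing in that molecule breaks outright; the other changes are shifts of bond order along the same chain of atoms. C9-N12 drops to a single bond, C7-C9 rises to a double bond, and C7-O10 drops to a single bond.

The second reaction is a different sort of job. All four bonds that form or break in it are bonds to hydrogen. N8-H8 breaks and C2-H2 breaks, and on the other side C11-H8 forms and O1-H2 forms. Two further bonds change order: C2-N8 rises to a double bond and C11-O1 drops to a single bond.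

Now the molecules themselves, starting on the left of the first reaction. That reactant is a short open chain with a primary amide at one end and an imine at the other. C7 is the amide carbon: it bears the amino group and the carbonyl oxygen O10, and it is joined to the imine carbon C9. C9 carries one hydrogen and a double bond to N12, and N12 carries the methyl group. Read along the chain, the heavy atoms run from the methyl carbon through N12, C9 and C7 to O10, with the amino nitrogen as a branch on C7. In the reactant N12 and O10 stand three bonds apart, linked through C9 and C7. The new bond ties those two atoms to each other and closes a four-membered ring made of N12, C9, C7 and O10. The methyl group stays on N12 and the amino group stays on C7. At the end there is a ring, a nitrogen-oxygen bond and a carbon-carbon double bond that the reactant lacks. The carbonyl group and the imine are gone, and O10 is now a ring atom between C7 and N12.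

The left side of the second reaction is built differently. An acetyl group and a carbamate share one linking oxygen atom. C11 is the acetyl carbon, with its methyl group and its carbonyl oxygen O1. The linking oxygen joins C11 to the carbonyl carbon of the carbamate, and that carbon stands on N8. N8 carries H8 and the methyl carbon C2, and H2 is one of the three hydrogens on C2. The carbamate carbonyl and the linking oxygen appear nowhere among the changing bonds: they sit between the two ends of the molecule and stay as drawn. H8 goes from N8 to C11, and H2 goes from C2 to O1. The nitrogen and its methyl carbon each give up a hydrogen, and the acetyl carbon and its oxygen each take one. At the end C2 is a methylene end with a double bond to N8, which gives a new imine on the carbamate carbonyl. C11 has four single bonds, to its methyl group, to the linking oxygen, to the former H8 and to O1, and O1 is now a hydroxyl group with the former H2 on it. The acetyl carbonyl group is gone, and so is the hydrogen on the nitrogen.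

At the transition state of the first reaction the reacting atoms form a ring of four atoms. For the second reaction the reacting atoms form a ring of six atoms: C11, O1, H2, C2, N8 and H8, in that order around the ring.

Set the two drawings side by side. Each reactant has a methyl group on a nitrogen, and in each a carbonyl group gives up its double bond and ends with a carbon-oxygen single bond. Carbon-nitrogen double bonds appear in both, but they run opposite ways: the first reaction spends one and the second makes one. The first product is a ring; the second product stays an open chain. The heavy atoms differ too: six in the first reactant, with three carbons, two nitrogens and one oxygen, and eight in the second, with four carbons, one nitrogen and three oxygens. The new bond of the first reaction joins two heavy atoms, whereas both new bonds of the second reaction end at a hydrogen. Counting the hydrogens off the drawings: in the imine the methyl group has three, C9 one and the amino group two, and all six stay where they are. In the carbamate reactant the acetyl methyl group has three, N8 one and C2 three, and two of those seven change their atom.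

Seen from the changing bonds, one or more of the bonds that form or break in the second reaction end at a hydrogen atom, in the first reaction none does; both start from one molecule and end as one; the two are paired because their electronic barriers lie within 5.0 kcal/mol, their heavy atoms within three, they share no molecule and are not of one class.

All barriers here stand at ωB97M-V/def2-TZVP on geometries from B3LYP-D3(BJ)/def2-SVP in the gas phase; each barrier is counted from the minimum at the reactant end of the path. Zero-point and thermal terms come from a frequency calculation at B3LYP-D3(BJ)/def2-SVP, at 298.15 K.

The barrier of the first reaction, kind by kind, in kcal/mol: 85.6 (electronic energy), 84.1 (with zero-point energy), 83.5 (enthalpy), 85.4 (free energy, harmonic, 1 atm), 85.0 (free energy, low modes after Grimme, 1 M).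

The barrier of the second reaction, kind by kind, in kcal/mol: 90.4 (electronic energy), 86.0 (with zero-point energy), 84.8 (enthalpy), 88.5 (free energy, harmonic, 1 atm), 87.6 (free energy, low modes after Grimme, 1 M).

Each arrow runs from a single molecule on the left to a single molecule on the right, and every atom of the left side stands on the right. From 1 atm to 1 M neither free-energy barrier moves: in each reaction one species becomes one saddle point. The low modes' treatment after Grimme moves the first reaction's barrier by about -0.5 and the second's by about -0.9 kcal/mol in the last step, apart from the standard state.

The second reaction's barrier is the higher in both: by 4.8 kcal/mol in electronic energy and by 2.6 kcal/mol in free energy (low modes after Grimme, 1 M), a gap narrower by 2.2 kcal/mol.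

Zero-point energy changes the first reaction's barrier less the second's by +2.9, the step to enthalpy by +0.6, the step to free energy by -1.8 and the last step by +0.5 kcal/mol: +2.2 kcal/mol in all, from -4.8 kcal/mol in electronic energy to -2.6 kcal/mol in free energy (low modes after Grimme, 1 M); a plus raises the first reaction's barrier against the second's.

Of the four steps zero-point energy moves the gap most; among pairs of this kind (a hydrogen at the changing bonds in one reaction alone; both from one molecule to one) drawn as this one is, computed alike, in which one step leads at all, it is that step in 74 of every 100; zero-point energy and the step to free energy pull against each other.

Zero-point energy shifts the second reaction's barrier by -4.4 and the first reaction's by -1.5 kcal/mol; 2.9 kcal/mol lies between the two steps, and the lower one is the second reaction's.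

N8-H8 sits on the carbamate nitrogen of the second reaction, the atom between the carbamate carbonyl carbon and the methyl carbon C2. In the calculation, the first reaction has six modes above 2,500 cm-1 in the reactant and six at the saddle point; the second has seven and five; in both the first count equals the number of bonds to hydrogen atoms; N8-H8 and C2-H2, the two bonds to hydrogen that break in the second reaction, stand beside two such modes that are missing at its saddle point; the first reaction has no bond to hydrogen that breaks and keeps every such mode.

The calculation sorts the motions of both drawn molecules into the stretches of bonds to hydrogen and everything else: the modes above 2,500 cm-1 move the first reaction's barrier by +0.1 and the second's by -9.4 kcal/mol: the second reaction's part is the lower by 9.5 kcal/mol; all other modes together move the first's by -1.6 and the second's by +5.0 kcal/mol.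

For the two reactions drawn here, as in 79 of 100 pairs of this kind, the reaction with a hydrogen among the atoms whose bonds form or break has the lower zero-point step; this share is counted over all pairs of the kind, and asks only which zero-point step is the lower.

The modes above 2,500 cm-1 are the stretches of the bonds to hydrogen; in the second reaction the two bonds to hydrogen that break have no such stretch at the saddle point, and these stretches' zero-point energy comes off the barrier; the modes above 2,500 cm-1 put 9.5 kcal/mol between the two zero-point steps, and all other modes together take back 6.6 kcal/mol of it.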